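Notes to self, fragmentation of `C[CH:4]([CH3:6])[C@@H:1](C)[OH:7]`. The ring in which the bonds change runs H6, C6, C4, C1, O7, H7 and closes again at H6: at the saddle point the reacting atoms form a ring of six atoms. With labels the reactant is `C[CH:4]([CH3:6])[C@@H:1](C)[OH:7]`. Reading round that ring from the drawn structures: C6-H6 breaks, C4-C1 breaks, O7-H7 breaks, and H6-H7 forms. C4-C6 rises to a double bond and C1-O7 rises to a double bond. So one molecule falls into three: `[CH2:6]=[CH:4]C`, `C[CH:1]=[O:7]` and `[H][H]`. The hydrogen molecule takes one atom from the methyl carbon C6 and one from the hydroxyl oxygen O7.

The saddle point and the minima on both sides were optimised at B3LYP-D3(BJ)/def2-SVP; every other level below is a single point on those structures. What is open: how high is the barrier for three breaking bonds in the same step? By how much does that number differ once another level is put on the same structures? And what does the dispersion term contribute?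

Convention, before any energy: barriers are counted from the minimum at the reactant end of the path; unless something else is named they are given in electronic energy, in the gas phase, at B3LYP-D3(BJ)/def2-SVP.

Shifts, starting with the dispersion term. In the calculation, at B3LYP-D3(BJ)/def2-SVP, in electronic energy, the D3(BJ) dispersion term lowers the barrier, counted from the minimum at the reactant end of the path, by 1.7 kcal/mol. Next level in line: set against B3LYP-D3(BJ)/def2-SVP, M06-2X/def2-TZVP//B3LYP-D3(BJ)/def2-SVP raises the barrier, counted from the minimum at the reactant end of the path, by 9.2 kcal/mol, both in electronic energy in the gas phase. Then the remaining one: set against B3LYP-D3(BJ)/def2-SVP, ωB97M-V/def2-TZVP//B3LYP-D3(BJ)/def2-SVP raises the barrier, counted from the minimum at the reactant end of the path, by 9.5 kcal/mol, both in electronic energy in the gas phase.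

Now the barriers themselves, same order of levels. The geometry's own level yields a barrier in electronic energy above the minimum at the reactant end of the path at B3LYP-D3(BJ)/def2-SVP in the gas phase that comes to 81.0 kcal/mol. With the dispersion term taken out there is a barrier in electronic energy above the minimum at the reactant end of the path at B3LYP/def2-SVP//B3LYP-D3(BJ)/def2-SVP in the gas phase that comes to 82.7 kcal/mol. The next single point has a barrier in electronic energy above the minimum at the reactant end of the path at M06-2X/def2-TZVP//B3LYP-D3(BJ)/def2-SVP in the gas phase that comes to 90.3 kcal/mol. The remaining single point comes out with a barrier in electronic energy above the minimum at the reactant end of the path at ωB97M-V/def2-TZVP//B3LYP-D3(BJ)/def2-SVP in the gas phase that comes to 90.6 kcal/mol.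

Reaction energies, kept apart from the barriers. How does the product end of the path lie relative to the reactant end? Computed for the fragmentation is a reaction energy of 45.0 kcal/mol in electronic energy between the minima at the two ends of the path at B3LYP-D3(BJ)/def2-SVP in the gas phase. Then comes a reaction energy of 42.6 kcal/mol in electronic energy between the minima at the two ends of the path at B3LYP/def2-SVP//B3LYP-D3(BJ)/def2-SVP in the gas phase. After that stands a reaction energy of 48.2 kcal/mol in electronic energy between the minima at the two ends of the path at M06-2X/def2-TZVP//B3LYP-D3(BJ)/def2-SVP in the gas phase. To close the set, the step has a reaction energy of 47.5 kcal/mol in electronic energy between the minima at the two ends of the path at ωB97M-V/def2-TZVP//B3LYP-D3(BJ)/def2-SVP in the gas phase.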